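`[Pd+:1]<-1(<-[P:5](C)(C)c2c([P:6]1(C)C)cccc2)[CH2:4][CH2:3]c1cn([C@H]2[C@@H]([C@H](O)[C@@H](CO)O2)O)c2ncnc(OC)c21`

Across this step the benzene ring with its dimethylphosphino groups stays on the metal, with P5 and P6 held in a chelate ring around Pd1. The far end of the organic ligand also passes through untouched: C3 carries a carbon of a fused pyrrole and pyrimidine base, which bears a methoxy group on its pyrimidine ring and, at the pyrrole nitrogen, a sugar ring with hydroxyl groups and a hydroxymethyl arm. The change itself happens in the short chain between metal and base: `[Pd+:1]<-1(<-[P:5](C)(C)c2c([P:6]1(C)C)cccc2)[CH2:4][CH2:3]c1cn([C@H]2[C@@H]([C@H](O)[C@@H](CO)O2)O)c2ncnc(OC)c21>>[PdH+:1]<-1<-2(<-[P:5](C)(C)c3c(cccc3)[P:6]1(C)C)<-[CH:3](c1cn([C@@H]3O[C@@H]([C@H]([C@H]3O)O)CO)c3ncnc(OC)c13)=[CH2:4]2`. The drawing shows a beta-hydride elimination at cationic palladium. On the left the alkyl chain runs from Pd1 through C4 to C3, and on the right C4 and C3 share a double bond. The source of the structures and energies is OrbMol v2 (a neural network potential). At the start Pd1 holds bis(dimethylphosphino)benzene. As drawn, Pd1-H3 forms, and C3-H3 breaks; C3 joins Pd1 as part of the bound alkene. It is not drawn, but at the start H3 and C3 are already held by Pd1, an agostic contact. The system bears one positive charge, and the counterion was left out.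

The drawing leaves several questions open, and each answer comes from the computed geometries. Which atom lies opposite each phosphorus? At the start C4 stands across Pd1 from P5, at the end the former H3 from P6; rearranged forms were not computed. How far has H3 travelled at the saddle point? In the first minimum C3-H3 is 1.19 Å, at the transition state 1.72 Å. Pd1-H3 runs from 1.59 Å in the transition structure to 1.58 Å in the second minimum. Does the metal keep its hold on C3 along the way? Pd1-C3 is 2.35 Å in the first minimum and 2.30 Å at the saddle point. How does the alkyl chain turn into an alkene? Pd1-C4 is 2.03 Å in the first minimum, 2.14 Å in the transition structure and 2.28 Å in the second minimum. C4-C3 is 1.50 Å in the first minimum, 1.41 Å in the transition state and 1.37 Å in the second minimum. What happens to the contacts with the phosphorus atoms as their opposite partners change? Pd1-P5 is 2.33 Å in the first minimum, 2.27 Å in the transition state and 2.22 Å in the second minimum. Pd1-P6 runs from 2.23 Å through 2.31 Å in the transition structure to 2.34 Å.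

What, finally, does the step cost in energy? OrbMol v2 aims to copy ωB97M-V/def2-TZVPD, and a small network trained at that level on like steps corrected the electronic energies. Zero-point energy is not part of the electronic energies, while a hydrogen moves in this step. Gas-phase electronic energy is meant, measured from the first minimum. This step has a 4.5 kcal/mol barrier. A single starting conformer lies behind the barrier. Counted from the start, the final form is 1.1 kcal/mol higher.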